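Question: how high is the barrier of the cycloaddition `N#C/[CH:4]=[CH:9]/[CH:1]=[CH2:5].C1CC1[CH:7]=[O:3]>>N#C[C@@H:4]1[CH:9]=[CH:1][CH2:5][O:3][C@H:7]1C1CC1`, and which of the several numbers that go by that name is meant?

Start with the structures as drawn. The diene `[CH2:5]=[CH:1]/[CH:9]=[CH:4]/C#N` carries a cyano group on C4, while its other end, C5, is a plain methylene end. The aldehyde `[O:3]=[CH:7]C1CC1` carries a cyclopropyl ring on the carbonyl carbon C7, next to O3. C4-C7 forms and C5-O3 forms, so a ring closes. C9-C1 rises to a double bond. C4-C9 drops to a single bond, as do C1-C5 and C7-O3. At the saddle point the reacting atoms form a ring of six atoms, in the exo shape.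

The forecaster reasoned that the cyano group depletes the diene of electron density. It thought that the carbonyl partner is poor in electrons as well, so that neither direction of electron demand would be well served. The cyclopropyl group was thought to donate too mildly to help. The forecaster mistakenly judged the pairing of C4 with C7 to be the less natural polarity match (the cyano group in fact makes C5 the electrophilic end, which suits O3), and it expected a barrier above that of an ordinary all-carbon cycloaddition. For the reaction energy the forecaster argued that giving up a strong carbonyl pi bond should cost heat release. It expected a further loss from the cyano group leaving conjugation at C4, and it expected some relief from the new carbon-oxygen sigma bond.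

A convention comes before any energy: energies are given in electronic energy at ωB97M-V/def2-TZVP//B3LYP-D3(BJ)/def2-SVP in the gas phase, unless something else is named, and a barrier is counted from the separated molecules. The saddle point then stands as a 28.2 kcal/mol barrier in electronic energy above the separated molecules at ωB97M-V/def2-TZVP//B3LYP-D3(BJ)/def2-SVP in the gas phase. The blind forecast of 30.0 kcal/mol for the barrier in electronic energy above the separated molecules at ωB97M-V/def2-TZVP//B3LYP-D3(BJ)/def2-SVP in the gas phase came out 1.8 kcal/mol too high, which counts as a hit. On the other side of the hill, the blind forecast of -15.0 kcal/mol for the reaction energy in electronic energy between the separate, relaxed molecules of the two sides at ωB97M-V/def2-TZVP//B3LYP-D3(BJ)/def2-SVP in the gas phase came out 7.3 kcal/mol too high.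

Now the kind of energy. Going from electronic energy to electronic energy with zero-point energy at B3LYP-D3(BJ)/def2-SVP in the gas phase raises the barrier, counted from the separated molecules, by 1.9 kcal/mol. Going from electronic energy to enthalpy at B3LYP-D3(BJ)/def2-SVP in the gas phase moves the barrier, counted from the separated molecules, by 0.9 kcal/mol, which counts as about the same. With the free energy, the same saddle point is quoted as a 43.5 kcal/mol barrier in free energy (harmonic, 1 atm) above the separated molecules at ωB97M-V/def2-TZVP//B3LYP-D3(BJ)/def2-SVP in the gas phase. Treating the low modes differently yields a 43.9 kcal/mol barrier in free energy (low modes after Grimme, 1 atm) above the separated molecules at ωB97M-V/def2-TZVP//B3LYP-D3(BJ)/def2-SVP in the gas phase. The standard state of a free energy for dissolved species is a fixed concentration of one mole per litre for each species, in place of a fixed gas pressure. In that standard state the calculation has a 41.6 kcal/mol barrier in free energy (harmonic, 1 M) above the separated molecules at ωB97M-V/def2-TZVP//B3LYP-D3(BJ)/def2-SVP in the gas phase.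

Next the level of theory: keeping the structures of the saddle point and of the minima on both sides as B3LYP-D3(BJ)/def2-SVP gave them, the barrier in electronic energy above the separated molecules in the gas phase is 23.6 kcal/mol at B3LYP-D3(BJ)/def2-SVP, 26.8 kcal/mol at M06-2X/6-311+G(d,p), 26.6 kcal/mol at ωB97X-D/def2-SVP, 29.5 kcal/mol at ωB97X-D/def2-TZVP and 28.2 kcal/mol at ωB97M-V/def2-TZVP. Among the shifts, set against B3LYP-D3(BJ)/def2-SVP, ωB97X-D/def2-TZVP//B3LYP-D3(BJ)/def2-SVP raises the barrier, counted from the separated molecules, by 5.9 kcal/mol, both in electronic energy in the gas phase.

The media come at the end. Going from the gas phase to a conductor-like polarizable continuum model of toluene at B3LYP-D3(BJ)/def2-SVP, in electronic energy, moves the barrier, counted from the separated molecules, by 0.6 kcal/mol, which counts as about the same. Going from the gas phase to a conductor-like polarizable continuum model of acetonitrile at B3LYP-D3(BJ)/def2-SVP, in electronic energy, raises the barrier, counted from the separated molecules, by 1.2 kcal/mol. Going from the gas phase to the SMD (solvation model based on density) continuum model of acetonitrile at B3LYP-D3(BJ)/def2-SVP, in electronic energy, moves the barrier, counted from the separated molecules, by 0.6 kcal/mol, which counts as about the same.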